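`CCC[C:3]1=[C:5](C(F)(F)F)[C@H:2]2CC[C@@H:9]1[C:8]2=[O:7]>>CCC[C:3]1=[CH:9]CC[CH:2]=[C:5]1C(F)(F)F.[C-:8]#[O+:7]`

`O=C[C:3]1=[C:5](C(F)(F)F)[C@@H:2]2CC[C@H:9]1[C:8]2=[O:7]>>O=C[C:3]1=[CH:9]CC[CH:2]=[C:5]1C(F)(F)F.[C-:8]#[O+:7]`

As drawn, from left to right, either reaction is a cheletropic loss of carbon monoxide from a cyclic ketone to a diene.

The propyl member has a propyl group on C3 and the formyl member has a formyl group on that same atom; this is the single change between the two structures. Each starting material is a bridged bicyclic ketone with seven carbons in its frame. C2 and C9 are the bridgeheads, and three bridges join them: C8 alone, which carries the ketone oxygen O7; a plain two-carbon bridge of two methylene groups; and the alkene bridge of C3 and C5, where C5 carries a trifluoromethyl group in both members.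

In both reactions two bonds break, C2-C8 and C9-C8, and that releases the bridging carbonyl as carbon monoxide. No bond forms between atoms that were unconnected. C5-C3 drops to a single bond, C2-C5 rises to a double bond, and C3-C9 rises to a double bond, while C8-O7 goes from double to triple. The changed group therefore sits on an atom that breaks no bond of its own but changes the order of two, and it stands next to C9, which gives up its bond to C8. The products are carbon monoxide and a six-membered ring diene that still carries the propyl or formyl group on C3 and the trifluoromethyl group on C5.

The zero of both barriers is the reactant at its lowest located minimum; the level B3LYP-D3(BJ)/def2-SVP and the gas phase apply to every barrier here; one set of geometries, from B3LYP-D3(BJ)/def2-SVP, serves both kinds of energy, and the harmonic frequencies come from there too; gaps of 1.0 kcal/mol or less are left uncalled; 298.15 K and 1 atm, ideal gas, are the conditions of the free energies.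

For the propyl member the barrier in electronic energy is 35.7 kcal/mol, for the formyl member it is 32.6 kcal/mol: the two lie 3.1 kcal/mol apart, and the formyl member has the lower barrier.

The barriers in free energy are 32.9 kcal/mol for the propyl member and 29.4 kcal/mol for the formyl member: the two lie 3.5 kcal/mol apart, and the formyl member has the lower barrier.

With the change of the kind of energy the propyl member's barrier moves by -2.8 kcal/mol and the formyl member's by -3.2 kcal/mol; taken as the formyl member's barrier less the propyl member's, the gap is -3.1 kcal/mol in electronic energy and -3.5 kcal/mol in free energy, a move of 0.4 kcal/mol.

With 320 pairs of 264 reactions of this class counted, the median size of a barrier's move is 3.0 kcal/mol, that of a gap's move 0.3 kcal/mol; 0.8 kcal/mol or less is the move of eight gaps in ten; the order that is called in electronic energy, in 131 pairs, stands in free energy in 111, is turned round in none and is too close to call in 20; the count takes in this pair too.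

For a further pair of this class, the gap in electronic energy stands for the gap in free energy, give or take 0.8 kcal/mol in eight cases of ten; a single barrier is another matter: its median move, 3.0 kcal/mol, is at least twice the gap's, 0.3 kcal/mol; what is counted is what the change of the kind of energy does to a pair's gap, not the error of the harmonic treatment.

Worked on this pair: a move of 0.4 kcal/mol, within the allowance of 0.8 kcal/mol; the pair's order holds: the formyl member has the lower barrier in electronic energy and in free energy.

How often such an estimate holds was counted on some computed cases of the class; for further cases it may hold less often.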